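`C[C@:1]12C[C@@H](Oc3ccccc3)[C@H:4]([CH:2]=[N:6]1)[N:5]=[N:7]2>>C[C:1]1=[N:6][CH:2]=[CH:4][C@H](Oc2ccccc2)C1.[N:5]#[N:7]`

`C[C@@:1]12CC[C@@H:4]([CH:2]=[N:6]1)[N:5]=[N:7]2>>C[C:1]1=[N:6][CH:2]=[CH:4]CC1.[N:5]#[N:7]`

Read from left to right, both reactions drawn here are of one class: each is a retro-Diels-Alder loss of dinitrogen from the bridged adduct of an azine and an alkene or allene.

One change separates the two: the phenoxy member has a phenoxy group on a ring carbon, and the hydrogen member has a plain hydrogen at that spot. Everything else in the drawing is shared, including the methyl on C1. Each reactant is one bridged bicycle with C1 and C4 as bridgeheads. Three bridges of two atoms each link them: C2 and N6 with a double bond between them, N5 and N7 with a double bond between them, and a saturated pair of unlabelled carbons. In that saturated pair, the carbon attached to C1 is a methylene in both members, and the carbon attached to C4 is the one that differs. Note the position: the phenoxy group's oxygen sits on a carbon that is itself no reacting atom, directly next to C4 and two bonds away from C1.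

In both members, C1-N7 breaks and N5-C4 breaks; no bond forms between atoms that were apart. N5 and N7 leave as one molecule of dinitrogen, and N7-N5 rises to a triple bond. In the remaining ring, C1-N6 rises to a double bond, C4-C2 rises to a double bond, and C2-N6 drops to a single bond. The ring product has six members, five carbons and one nitrogen, and it keeps the methyl and, in the phenoxy member, the phenoxy group.

The geometries come from B3LYP-D3(BJ)/def2-SVP for both levels; every barrier below is an electronic energy in the gas phase; the zero of both barriers is the reactant at its lowest located minimum; a gap is called only where it is larger than 1.0 kcal/mol.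

At B3LYP-D3(BJ)/def2-SVP, the phenoxy member has a barrier of 6.2 kcal/mol and the hydrogen member one of 7.1 kcal/mol; the gap, 0.9 kcal/mol, is too close to call.

At ωB97M-V/def2-TZVP one finds a barrier of 9.6 kcal/mol for the phenoxy member and of 10.8 kcal/mol for the hydrogen member, a gap of 1.2 kcal/mol with the phenoxy member as the lower.

The change from B3LYP-D3(BJ)/def2-SVP to ωB97M-V/def2-TZVP moves the phenoxy member's barrier by +3.4 kcal/mol and the hydrogen member's by +3.7 kcal/mol; the gap, the hydrogen member's barrier less the phenoxy member's, goes from +0.9 kcal/mol to +1.2 kcal/mol: a move of 0.3 kcal/mol.

For the 416 pairs counted in this class, which 385 reactions make up, a single barrier moves by a median of 3.4 kcal/mol, the gap of a pair by a median of 0.2 kcal/mol, signs left aside; eight of ten gaps stay within 0.4 kcal/mol; of the 71 pairs whose gap is called at B3LYP-D3(BJ)/def2-SVP, the order at ωB97M-V/def2-TZVP is the same in 56, the reverse in none and too close to call in 15; this pair is among those counted.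

If a further pair of this class is in question, the gap at B3LYP-D3(BJ)/def2-SVP stands for the gap at ωB97M-V/def2-TZVP, give or take 0.4 kcal/mol in eight cases of ten; the barriers themselves move at least twice as far: 3.4 kcal/mol in the median against 0.2 kcal/mol; these numbers leave aside how near either level comes to the truth.

This pair's gap moves by 0.3 kcal/mol, within the allowance of 0.4 kcal/mol; the order of the two is too close to call at B3LYP-D3(BJ)/def2-SVP and called at ωB97M-V/def2-TZVP, with the phenoxy member the lower.

How often such an estimate holds was counted on some computed cases of the class; for further cases it may hold less often.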